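`[Pd+:6]([c:1]1ncc(N2[C@@H]3CNCC[C@@H]3C2)cc1OC)(<-[OH:5][B-:3]1([c:2]2ccc(cc2)F)OCCO1)<-[P:4](c1ccccc1)(c1ccccc1)c1ccccc1`

Around Pd6 sit the pyridyl ring at C1, which carries a methoxy group and a fused bicyclic amine, a phosphorus donor, and the hydroxy oxygen O5, which links the metal to boron: `[Pd+:6]([c:1]1ncc(N2[C@@H]3CNCC[C@@H]3C2)cc1OC)(<-[OH:5][B-:3]1([c:2]2ccc(cc2)F)OCCO1)<-[P:4](c1ccccc1)(c1ccccc1)c1ccccc1>>[Pd:6](<-[OH:5][B:3]1OCCO1)(<-[P:4](c1ccccc1)(c1ccccc1)c1ccccc1)([c:1]1ncc(cc1OC)N1[C@@H]2CNCC[C@@H]2C1)[c:2]1ccc(F)cc1`. The phosphine is triphenylphosphine, bound through P4. B3 holds O5, the two oxygens of a glycol ring and the para-fluorophenyl ring at C2. C2 already touches Pd6 at the start, though the drawing shows no bond between the two. The step is a transmetalation from a bound boronate. C2 leaves B3 for Pd6. Both geometries and energies come from a neural network potential, OrbMol v2.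

A forecaster, given the drawing alone, saw a cationic palladium holding an electron-poor pyridyl ring, facing a negatively charged tetrahedral boronate. The forecaster reasoned that C2 already leaned on the metal through its pi cloud, opposite P4, so that much of the organisation was already paid for and only a slide of C2 from boron to palladium remained, with the ring tilting and boron turning trigonal. An electron-rich aryl on boron and a strongly accepting metal suggested a modest barrier, kept from vanishing by the strong hold of the phosphorus donor opposite C2, while the para fluorine, and the methoxy and amino groups that slightly softened the metal, were judged to matter little. The forecaster then saw a zwitterion collapse into a neutral palladium diaryl carrying a weakly held boron hydroxide, and judged that this loss of charge separation in the gas phase was strongly rewarded. A new strong metal-aryl bond and the return of oxygen donation to boron added to that gain, against some weakening of the O5 link opposite C1, and the step was forecast as strongly downhill. The saddle was placed early to central, with the forming bond only a little longer than a finished one and the breaking bond moderately stretched.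

Gas-phase electronic energy is meant, counted from the starting form, unless said otherwise. The calculation gives a barrier of 11.6 kcal/mol in electronic energy. One initial conformer stands behind the barrier. The forecast of 10.0 kcal/mol for the barrier in electronic energy ended up 1.6 kcal/mol too low. Thermal terms turn this into a barrier of 11.5 kcal/mol in free energy at 298 K, low modes treated after Grimme. The second minimum sits 1.7 kcal/mol below the first in electronic energy, which leaves 13.3 kcal/mol in electronic energy for the reverse step. The free energy of the step at 298 K comes to -1.9 kcal/mol. On end minus start in electronic energy the forecaster offered -15.0 kcal/mol, which is 13.3 kcal/mol too low. The potential approximates ωB97M-V/def2-TZVPD. For the geometry, the forming bond comes first: Pd6-C2 runs from 2.31 Å through 2.14 Å at the top of the barrier to 2.04 Å. The guess of 2.22 Å for the forming bond at the transition state ended up 0.08 Å too long. The breaking bond follows: C2-B3 is 1.65 Å in the starting form and 2.03 Å at the top of the barrier. The guess for the breaking bond at the transition state, 1.88 Å, turned out 0.15 Å too short. Boron answers in its own geometry: the total of the angles between the oxygens at B3 is 327° in the starting form, 342° at the top of the barrier and 360° in the final form. The bridge from O5 to the metal holds: Pd6-O5 is 2.14 Å in the starting form and 2.16 Å at the top of the barrier. Around Pd6, C2 faces P4 and O5 faces C1 at the top of the barrier. The angle C1-Pd6-O5 is 172° in the starting form, 171° at the top of the barrier and 174° in the final form, while the angle C2-Pd6-O5 moves from 69° through 82° at the top of the barrier to 92°. The other steps of the cycle were not computed.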